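What does this bicyclic compound do in this step, and how high is its barrier?

Start with the drawing, `CC(C)O[C@H]1C[C@:6]2(C)[N:9]=[N:4][C@H:5]1[N:7]=[N:1]2>>CC(C)O[C@H]1C[C:6](C)=[N:9][N:4]=[CH:5]1.[N:7]#[N:1]`, and look at what sits on the two labelled carbons. C6 carries a methyl group and has a methylene carbon as its neighbour. C5 carries one hydrogen, and its carbon neighbour bears the isopropoxy group through oxygen. Each of these two carbons also holds two nitrogens: C6 is bonded to N1 and N9, C5 to N7 and N4. C6 and C5 are the bridgeheads of a cage. Three bridges of two atoms each run between them: N1 and N7, joined by a double bond; N9 and N4, joined by a double bond; and the methylene carbon with the isopropoxy-bearing carbon, joined by a single bond. The cage has eight ring atoms, and any two of its bridges close a six-membered ring.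

Now look across the arrow. On the right stands a nitrogen molecule made of N1 and N7: that whole bridge is gone from the cage. C6-N1 breaks and N7-C5 breaks, and no new bond forms between atoms that were unconnected. N1-N7 rises to a triple bond. The other nitrogen bridge stays attached, and its bonds rearrange: C6-N9 rises to a double bond, C5-N4 rises to a double bond, and N4-N9 drops to a single bond. The organic product has one six-membered ring, in which two carbon-nitrogen double bonds flank a nitrogen-nitrogen single bond. The methyl group and the isopropoxy group stay where they are drawn. What remains to ask is how high the saddle point between these two sides lies.

Energies are electronic, at B3LYP-D3(BJ)/def2-SVP; the barrier is counted from the minimum at the reactant end of the path; each number in a solvent rests on single points at the gas-phase geometries and is set against the gas phase; 0.5 kcal/mol or less counts as about the same. The calculation finds a barrier of 8.9 kcal/mol in the gas phase. For acetonitrile, the conductor-like model leaves the barrier unchanged to the tenth of a kcal/mol; SMD raises it by 0.3 kcal/mol: both count as about the same as in the gas phase. For toluene, the conductor-like model raises the barrier by 0.1 kcal/mol; SMD raises it by 0.1 kcal/mol: both count as about the same as in the gas phase. Acetonitrile and toluene leave the barrier about where the other does, 0.1 kcal/mol apart, both in the conductor-like model. By charge is meant the IAO charge. The labelled atoms are the bridgeheads C6 and C5 and the four bridge nitrogens N1, N7, N4 and N9; at them C6-N1 and N7-C5 break, C6-N9 and C5-N4 rise to double bonds, N1-N7 rises to a triple bond and N4-N9 drops to a single bond. The labelled atoms bear about as much charge, whatever its sign, at the transition state as at the reactant end of the path. Of every 100 steps computed alike whose labelled atoms bear about as much charge, signs aside, at the transition state, acetonitrile in the conductor-like model lowers the barrier in 48, leaves it about the same in 35 and raises it in 17: this step is one of the 35 with about the same barrier; in SMD acetonitrile leaves this step's barrier about the same.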